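A: Let us begin with what the forecaster could see. It had the two drawn structures, the list of bonds that change, and the question. It had no energy, no distance and no bond order.

B: And the structures themselves?

A: The reactant is `[H]/N=C(/N)[CH2:7][C:9]([OH:4])=[CH2:3]`. C9 carries the hydroxyl oxygen O4, the terminal methylene C3 through a double bond, and the methylene C7. C7 in turn carries the amidine group. The product is `[H]/N=C(/N)[CH2:7][CH2:3]/[C-:9]=[O+:4]/[H]`.

B: So C7 changes its partner.

A: Yes. C7-C9 breaks and C7-C3 forms. In the product drawing C9 keeps only two neighbours, C3 and O4, with a formal negative charge on C9 and a formal positive one on O4. No hydrogen changes its place. C7, C9 and C3 make up a ring of three atoms at the transition state.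

B: How did the forecaster get from there to a barrier?

A: The forecaster reasoned that the product would lie high above the reactant. It thought that the hydroxyl group would help the divalent carbon, but that this help would fall short of the cost. The forecaster held that the amidine group would be a spectator. It reasoned that nothing at C3 would pull the methylene across. The barrier was then expected to be the reaction energy plus a small cost for the reverse shift.

B: And the geometry?

A: The forecaster pictured a bridged arrangement with C7 bonded in part to both carbons. It reasoned that a product so high in energy should give a transition state like the product. The new bond was expected to be already short, and the breaking bond was expected to be stretched well past its normal length.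

B: Now the calculation. What does the geometry at the saddle point look like?

A: The starting point is a C7-C9 distance of 1.51 Å at the reactant end of the path, and the end point is a C7-C3 distance of 1.53 Å at the product end of the path. Between them the calculation gives 1.95 Å for C7-C3 and 1.88 Å for C7-C9 at the transition state.

B: Which of the two is the closer contact there?

A: By the calculation, C7-C9 at the transition state, 1.88 Å, is shorter than C7-C3, 1.95 Å.

B: Lengths are one gauge. What do the bond orders say?

A: A word on conventions: the charges are IAO charges and the bond orders are of Wiberg's kind, in the IAO basis. The calculation gives a bond order of 0.48 for C7-C3 at the transition state and a bond order of 0.50 for C7-C9. Read as progress, on average the two forming and breaking bonds stand at 49% of their change in bond order.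

B: Is either bond further on?

A: According to the calculation, at the transition state, C7-C9 and C7-C3 are about equally far along. It also finds a synchronicity of 0.97 at the transition state, and the path runs in one stage.

B: What of the two bonds that stay in place around C9?

A: The calculation finds a bond order of 1.43 for C9-C3 at the transition state and a bond order of 1.11 for C9-O4.

B: And the charge on C9, the atom that ends up with two neighbours?

A: The calculation puts 0.22 e on C9 at the reactant end of the path and -0.07 e on C9 at the transition state.

B: Then the energies. On what footing?

A: For those, the level is B3LYP-D3(BJ)/def2-SVP in the gas phase and the energies are given in electronic energy, unless something else is named; a barrier is counted from the minimum at the reactant end of the path. The calculation gives a reaction energy of 46.9 kcal/mol in electronic energy between the minima at the two ends of the path at B3LYP-D3(BJ)/def2-SVP in the gas phase.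

B: And the height of the saddle point?

A: The calculation gives a barrier of 82.0 kcal/mol in electronic energy above the minimum at the reactant end of the path at B3LYP-D3(BJ)/def2-SVP in the gas phase.

B: How does that figure stand with other functionals on the same geometry?

A: By the calculations, the same saddle point gives a barrier in electronic energy above the minimum at the reactant end of the path in the gas phase of 80.9 kcal/mol at M06-2X/def2-TZVP, 80.0 kcal/mol at ωB97M-V/def2-TZVP and 82.0 kcal/mol at B3LYP-D3(BJ)/def2-SVP.

B: Then go through the guesses one at a time. The energy to begin with.

A: On the height: the blind forecast of 72.0 kcal/mol for the barrier in electronic energy above the minimum at the reactant end of the path at B3LYP-D3(BJ)/def2-SVP in the gas phase came out 10.0 kcal/mol too low.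

B: The forming bond?

A: On that distance: the blind forecast of 1.85 Å for C7-C3 at the transition state came out 0.10 Å too short, which counts as a hit.

B: The breaking bond?

A: On that one: the forecast of 2.15 Å for C7-C9 came out 0.27 Å too long.

B: That leaves the place of the saddle point on the path.

A: On that: the blind forecast that the transition state would be late does not hold: the saddle point is central.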